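`C[C:8](=[O:1])[N-:9][N+:5]#[C:2]c1cccc(C(F)(F)F)c1`

For C2, O1, N5, N9 and C8, the bonds to be made and broken are read from `C[C:8](=[O:1])[N-:9][N+:5]#[C:2]c1cccc(C(F)(F)F)c1>>C[c:8]1[o:1][c:2](-c2cccc(C(F)(F)F)c2)[n:5][n:9]1`. As drawn, from left to right, this step is a ring closure of an N-acyl nitrile imine to a 1,3,4-oxadiazole. The reactant is an open chain with two formal charges of opposite sign, and the molecule as a whole is neutral. At one end of the chain a methyl group sits on the carbonyl carbon C8, which holds O1 by a double bond and is singly bonded to N9. N9 bears the negative charge and is singly bonded to N5, which bears the positive charge. N5 is triply bonded to C2, and C2 carries a phenyl ring at the other end of the chain; that ring has a trifluoromethyl group meta to the ring carbon attached to C2. The product is a five-membered ring with no formal charge on any atom. Its ring atoms run O1, C2, N5, N9, C8, with C8 joined back to O1. One new bond is drawn: C2-O1 forms, between the carbonyl oxygen and the carbon that carries the phenyl ring. The drawing marks no bond as broken. C8-O1 drops to a single bond, and N9-C8 rises to a double bond. C2-N5 is triple in the reactant and double in the product. In the product, C2 holds the substituted phenyl ring as its substituent, and C8 holds the methyl group. All energies are electronic energies in the gas phase; each reaction energy is taken between the reactant and the product, each at its lowest located minimum; both levels are run on one set of geometries, from B3LYP-D3(BJ)/def2-SVP. This step's reaction energy reads -33.0 kcal/mol at B3LYP/def2-SVP and -34.0 kcal/mol at B3LYP-D3(BJ)/def2-SVP: the reaction energy shifts by -1.0 kcal/mol. Over 134 counted steps of this class, shifts run from -1.0 kcal/mol to -0.5 kcal/mol in eight cases of ten, with a median of -0.9 kcal/mol; this step, one of those counted, lies at the lower end of that span. Given a further step of the class, take 0.9 kcal/mol off the value at B3LYP/def2-SVP, and the result estimates that step's reaction energy at B3LYP-D3(BJ)/def2-SVP, usually to within 0.4 kcal/mol (how far that span reaches from its median); the margin tells how well the one level can stand in for the other in this class, not how accurate either is. For this step the rule yields -33.0 kcal/mol less 0.9 kcal/mol, that is -33.9 kcal/mol; the calculation at B3LYP-D3(BJ)/def2-SVP has -34.0 kcal/mol; the difference, 0.1 kcal/mol, is inside the margin.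

How often such an estimate holds was counted on some computed cases of the class; for further cases it may hold less often.

B3LYP-D3(BJ)/def2-SVP puts this step's reaction energy too high: on the same geometries ωB97M-V/def2-TZVP gives -43.2 kcal/mol.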